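`CC(C)(C)[S@:3](=O)[O:2][CH2:6][C:4](Cl)=[CH2:5]`

Let us start with the drawing. S3 carries a tert-butyl group, a doubly bonded oxygen and O2. O2 is joined to the methylene carbon C6, C6 is joined to C4, which bears the chlorine, and C4 is double-bonded to the terminal methylene carbon C5. On the board the step is `CC(C)(C)[S@:3](=O)[O:2][CH2:6][C:4](Cl)=[CH2:5]>>CC(C)(C)[S:3](=O)([CH2:5][C:4](Cl)=[CH2:6])=[O:2]`.

Reading across, C5-S3 forms and C6-O2 breaks. O2-S3 rises to a double bond, C4-C6 rises to a double bond, and C5-C4 drops to a single bond. The chlorine stays on C4 and the tert-butyl group stays on S3. The step drawn here, read from left to right, is a [2,3] rearrangement of an allyl sulfinate to an allyl sulfone. In the calculation, the reacting atoms form a ring of five atoms at the transition state.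

Now we want a number for the climb, and here we stop to ask what the barrier of this one saddle point means. From which minimum do we count it? At which level, and in which medium? We begin with a convention: unless something else is named, barriers are counted from the reactant at its lowest located minimum and given in electronic energy, in the gas phase, at ωB97M-V/def2-TZVP//B3LYP-D3(BJ)/def2-SVP. For this saddle point we arrive at a 37.4 kcal/mol barrier at ωB97M-V/def2-TZVP//B3LYP-D3(BJ)/def2-SVP in the gas phase, in electronic energy, above the reactant at its lowest located minimum.

One molecule goes in, so there are two partners to separate in neither direction. The path has a minimum at its reactant end, and that is a starting point of its own. Counted from there, the calculation has a 37.3 kcal/mol barrier at ωB97M-V/def2-TZVP//B3LYP-D3(BJ)/def2-SVP in the gas phase, in electronic energy, above the minimum at the reactant end of the path.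

Next we keep the geometries and change the level. On the geometries optimised at B3LYP-D3(BJ)/def2-SVP, the saddle point's and those of the minima on both sides, the barrier in electronic energy above the reactant at its lowest located minimum in the gas phase comes to 37.4 kcal/mol at B3LYP-D3(BJ)/def2-SVP, 35.0 kcal/mol at B3LYP/6-31G(d), 34.3 kcal/mol at B3LYP-D3(BJ)/6-31G(d), 43.9 kcal/mol at M06-2X/6-31G(d) and 37.4 kcal/mol at ωB97M-V/def2-TZVP. We take each shift against the geometry's own level: from B3LYP-D3(BJ)/def2-SVP to B3LYP/6-31G(d)//B3LYP-D3(BJ)/def2-SVP the barrier, counted from the reactant at its lowest located minimum, falls by 2.4 kcal/mol; both barriers are in electronic energy in the gas phase. Against that same reference, from B3LYP-D3(BJ)/def2-SVP to B3LYP-D3(BJ)/6-31G(d)//B3LYP-D3(BJ)/def2-SVP the barrier, counted from the reactant at its lowest located minimum, falls by 3.1 kcal/mol; both barriers are in electronic energy in the gas phase. The third comparison is this one: from B3LYP-D3(BJ)/def2-SVP to M06-2X/6-31G(d)//B3LYP-D3(BJ)/def2-SVP the barrier, counted from the reactant at its lowest located minimum, rises by 6.5 kcal/mol; both barriers are in electronic energy in the gas phase.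

Last comes the medium. For one solvent, going from the gas phase to a conductor-like polarizable continuum model of acetonitrile at B3LYP-D3(BJ)/def2-SVP, in electronic energy, lowers the barrier, counted from the reactant at its lowest located minimum, by 4.9 kcal/mol, and going from the gas phase to the SMD (solvation model based on density) continuum model of acetonitrile at B3LYP-D3(BJ)/def2-SVP, in electronic energy, lowers the barrier, counted from the reactant at its lowest located minimum, by 4.4 kcal/mol. For the other solvent, going from the gas phase to a conductor-like polarizable continuum model of toluene at B3LYP-D3(BJ)/def2-SVP, in electronic energy, lowers the barrier, counted from the reactant at its lowest located minimum, by 2.5 kcal/mol, and going from the gas phase to the SMD (solvation model based on density) continuum model of toluene at B3LYP-D3(BJ)/def2-SVP, in electronic energy, lowers the barrier, counted from the reactant at its lowest located minimum, by 1.8 kcal/mol.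

Where does the step lead? The path ends at the sulfone `C=C(Cl)CS(=O)(=O)C(C)(C)C`. We find a reaction energy of 4.0 kcal/mol at B3LYP-D3(BJ)/def2-SVP in the gas phase, in electronic energy, between the minima at the two ends of the path. The calculation gives a reaction energy of -9.9 kcal/mol at ωB97M-V/def2-TZVP//B3LYP-D3(BJ)/def2-SVP in the gas phase, in electronic energy, between the minima at the two ends of the path.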